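Which bonds between the labelled atoms have to be made and broken can be read from the reaction as drawn, `O=c1o[cH:3][cH:6][c:1](-c2ccccc2)[cH:4]1.CC(=O)[C:5]#[CH:9]>>CC(=O)[C:5]1=[CH:9][C@@H:3]2OC(=O)[C@H:4]1[C:1](c1ccccc1)=[CH:6]2`. The step drawn here, read from left to right, is a Diels-Alder reaction of a 2-pyrone with an alkyne.

Two carbon-carbon bonds have to be made, C4-C5 and C3-C9. No bond has to be broken outright: the remaining changes are changes of bond order. C5-C9, the triple bond of the alkyne, drops to a double bond. C4-C1 drops to a single bond, C6-C3 drops to a single bond, and C1-C6 rises to a double bond.

The pyrone is a six-membered lactone ring. Starting from the ring oxygen, the ring runs through C3, C6, C1 and C4 to the carbonyl carbon, which closes it back to that oxygen. C3 is bonded to the ring oxygen and bears a hydrogen, C6 bears a hydrogen, C1 bears a phenyl group, and C4 is bonded to the carbonyl carbon and bears a hydrogen. Two ring atoms separate C3 from C4 along either path round the ring. The alkyne is a terminal one: C9 bears a hydrogen and C5 bears an acetyl group. C4 is thus joined to the acetyl-bearing carbon, and C3 to the hydrogen-bearing carbon.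

The product is a bicyclic lactone with C3 and C4 as bridgeheads, linked by three two-atom bridges: the ring oxygen with the carbonyl carbon, C6 with C1, and C9 with C5. Each bridgehead now bears one hydrogen and has one new ring connection to a carbon neighbour, while the phenyl group remains on C1 and the acetyl group on C5.

Both barriers are electronic energies in the gas phase, counted from the separated molecules, on geometries from B3LYP-D3(BJ)/def2-SVP. At M06-2X/def2-TZVP this step's barrier is 19.5 kcal/mol, at ωB97M-V/def2-TZVP 18.8 kcal/mol: a move by -0.7 kcal/mol. Over 163 steps of the class, computed alike, that change has a median of -0.5 kcal/mol; its middle eight tenths run from -1.0 kcal/mol to -0.1 kcal/mol: this step lies inside that span. The class's median move, -0.5 kcal/mol, is small: what counts on a next step of this class computed alike is the allowance: the barrier at M06-2X/def2-TZVP with the median added came within 0.5 kcal/mol of the barrier at ωB97M-V/def2-TZVP in eight of ten or more of these steps. On this step itself 19.5 kcal/mol with the median added gives 19.0 kcal/mol, 0.2 kcal/mol from the 18.8 kcal/mol at ωB97M-V/def2-TZVP: within that allowance; taken as it is, the barrier at M06-2X/def2-TZVP misses that at ωB97M-V/def2-TZVP by 0.7 kcal/mol; this step is one of the 163 steps counted.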